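`O=[C:6]1[CH2:8][CH:2]=[CH:4][C@@H:9](c2ccccc2Cl)[O:7]1>>O=[C:6]=[O:7].Clc1ccccc1/[CH:9]=[CH:4]\[CH:2]=[CH2:8]`

`O=[C:6]1[CH2:8][CH:2]=[CH:4][C@H:9](C2CCCC2)[O:7]1>>O=[C:6]=[O:7].C1CCC(/[CH:9]=[CH:4]\[CH:2]=[CH2:8])C1`

The two reactions drawn here belong to one class: read from left to right, each is a retro-hetero-Diels-Alder loss of carbon dioxide from a 3,6-dihydro-2-pyranone to a diene.

One change separates the two drawings: the group on C9. In the 2-chlorophenyl member, C9 carries a benzene ring, with chlorine on the ring carbon next to the one bonded to C9. In the cyclopentyl member, C9 carries a saturated five-membered carbon ring, bonded through one of its carbons.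

Everything else is common to both members. Each reactant is a six-membered cyclic ester with one ring oxygen and one ring double bond. Going round the ring: carbonyl carbon C6, methylene C8, alkene carbons C2 and C4, then C9, which bears the group and one hydrogen, then O7, which closes back onto C6.

Two bonds break: C8-C6 and C9-O7. No bond forms between atoms that start apart. C8-C2 and C4-C9 each rise to a double bond, C2-C4 drops to a single bond, and O7-C6 rises to a double bond.

So the changed group sits directly on a reacting atom: C9 loses a bond to O7.

The products are carbon dioxide, made up of C6, O7 and the carbonyl oxygen, and an open-chain diene with a methylene end at C8 and the group at its other end, C9.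

A gap is called only where it is larger than 1.0 kcal/mol; the zero of both barriers is the reactant at its lowest located minimum; the energies at both levels rest on the geometries optimised at B3LYP-D3(BJ)/def2-SVP; the kind of energy and the medium stay the same throughout: electronic energy, in the gas phase.

At B3LYP/def2-SVP the calculation gives 43.1 kcal/mol for the 2-chlorophenyl member and 43.3 kcal/mol for the cyclopentyl member; the gap, 0.2 kcal/mol, is too close to call.

The 2-chlorophenyl member comes to a barrier of 41.1 kcal/mol at B3LYP-D3(BJ)/def2-SVP, the cyclopentyl member to one of 43.4 kcal/mol: the two lie 2.3 kcal/mol apart, and the 2-chlorophenyl member has the lower barrier.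

The 2-chlorophenyl member's barrier moves by -2.0 kcal/mol from B3LYP/def2-SVP to B3LYP-D3(BJ)/def2-SVP, the cyclopentyl member's by +0.1 kcal/mol; with its sign, as the cyclopentyl member's barrier less the 2-chlorophenyl member's, the gap reads +0.2 kcal/mol and then +2.3 kcal/mol: a move of 2.1 kcal/mol.

For the 387 pairs counted in this class, which 306 reactions make up, by size, the median move is 0.9 kcal/mol for a barrier and 0.4 kcal/mol for a gap, and eight gaps of ten move by 1.0 kcal/mol or less; of the 253 pairs whose gap is called at B3LYP/def2-SVP, the order at B3LYP-D3(BJ)/def2-SVP is the same in 236, the reverse in none and too close to call in 17; this pair is among those counted.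

With a further pair of the class in view, carry the gap over from B3LYP/def2-SVP to B3LYP-D3(BJ)/def2-SVP unchanged and allow 1.0 kcal/mol, which covers eight cases of ten; against a gap's 0.4 kcal/mol, a barrier's own median move is 0.9 kcal/mol: twice as much or more; these numbers leave aside how near either level comes to the truth.

The gap of this pair moves by 2.1 kcal/mol, which lies beyond the 1.0 kcal/mol that covers eight cases of ten; at B3LYP/def2-SVP the two are too close to call; at B3LYP-D3(BJ)/def2-SVP the 2-chlorophenyl member has the lower barrier.

How often such an estimate holds was counted on some computed cases of the class; for further cases it may hold less often.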